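Bonds first, reading `CCOC(=O)C(C)(C)[C:2]1([Cl:6])[N:7]=[N:1]1>>CCOC(=O)C(C)(C)[C:2][Cl:6].[N:7]#[N:1]`: C2-N7 and C2-N1 break, and the drawing shows no new bond between any two atoms. N7-N1 is drawn double on the left and triple on the right. The reactant holds a three-membered ring made of one carbon and two nitrogens. C2 carries Cl6 and a carbon that bears two methyl groups and the ethyl ester group. On the right, C2 keeps two bonds, one to Cl6 and one to that carbon, and the two nitrogens leave as a separate molecule.

The step drawn here, read from left to right, is a loss of dinitrogen from a diazirine to a carbene.

What I want to pin down for this one saddle point: how high is the climb, how far does that number move from one kind of energy to the next, how far does it move when the method changes over the same geometries, and where does the step end?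

Note to self: quoting "the barrier" means choosing a convention, so write that down before any number. The setting, unless another is named: electronic energy, ωB97M-V/def2-TZVP//B3LYP-D3(BJ)/def2-SVP, the gas phase, with a barrier measured from the reactant at its lowest located minimum. On that footing the step has a 37.9 kcal/mol barrier at ωB97M-V/def2-TZVP//B3LYP-D3(BJ)/def2-SVP in the gas phase, in electronic energy, above the reactant at its lowest located minimum.

Now walk through the kinds of energy, one at a time, starting from that bare electronic number. Zero-point energy comes in next, and the step has a 35.5 kcal/mol barrier at ωB97M-V/def2-TZVP//B3LYP-D3(BJ)/def2-SVP in the gas phase, in electronic energy with zero-point energy, above the reactant at its lowest located minimum. In enthalpy the climb stands at a 35.9 kcal/mol barrier at ωB97M-V/def2-TZVP//B3LYP-D3(BJ)/def2-SVP in the gas phase, in enthalpy, above the reactant at its lowest located minimum. Free energy is the next rung, and the step has a 34.8 kcal/mol barrier at ωB97M-V/def2-TZVP//B3LYP-D3(BJ)/def2-SVP in the gas phase, in free energy (harmonic, 1 atm), above the reactant at its lowest located minimum. With the low-mode treatment in place, the step has a 35.0 kcal/mol barrier at ωB97M-V/def2-TZVP//B3LYP-D3(BJ)/def2-SVP in the gas phase, in free energy (low modes after Grimme, 1 atm), above the reactant at its lowest located minimum.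

Then the standard state. A standard state is the fixed pressure or, for dissolved species, the fixed concentration at which each species is taken when its free energy is counted. The two free energies on the molar scale are a 34.8 kcal/mol barrier at ωB97M-V/def2-TZVP//B3LYP-D3(BJ)/def2-SVP in the gas phase, in free energy (harmonic, 1 M), above the reactant at its lowest located minimum and a 35.0 kcal/mol barrier at ωB97M-V/def2-TZVP//B3LYP-D3(BJ)/def2-SVP in the gas phase, in free energy (low modes after Grimme, 1 M), above the reactant at its lowest located minimum.

The same walk can be written as shifts at the level that gave the geometries. For the first rung, the barrier, counted from the reactant at its lowest located minimum, falls by 2.4 kcal/mol when electronic energy with zero-point energy takes the place of electronic energy at B3LYP-D3(BJ)/def2-SVP in the gas phase. For enthalpy, the barrier, counted from the reactant at its lowest located minimum, falls by 2.0 kcal/mol when enthalpy takes the place of electronic energy at B3LYP-D3(BJ)/def2-SVP in the gas phase. For free energy, the barrier, counted from the reactant at its lowest located minimum, falls by 3.1 kcal/mol when free energy (harmonic, 1 atm) takes the place of electronic energy at B3LYP-D3(BJ)/def2-SVP in the gas phase. With the low-mode treatment, the barrier, counted from the reactant at its lowest located minimum, falls by 2.9 kcal/mol when free energy (low modes after Grimme, 1 atm) takes the place of electronic energy at B3LYP-D3(BJ)/def2-SVP in the gas phase.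

Next, the energy stays electronic, the structures stay put, and only the method changes. Keeping the structures of the saddle point and of the minima on both sides as B3LYP-D3(BJ)/def2-SVP gave them, the barrier in electronic energy above the reactant at its lowest located minimum in the gas phase is 37.5 kcal/mol at B3LYP-D3(BJ)/def2-SVP, 35.3 kcal/mol at B3LYP/6-31G(d), 35.2 kcal/mol at B3LYP-D3(BJ)/6-31G(d), 40.2 kcal/mol at M06-2X/def2-TZVP and 37.9 kcal/mol at ωB97M-V/def2-TZVP. Three shifts against the level of the geometries go in my notes. First, from B3LYP-D3(BJ)/def2-SVP to B3LYP/6-31G(d)//B3LYP-D3(BJ)/def2-SVP the barrier, counted from the reactant at its lowest located minimum, falls by 2.2 kcal/mol; both barriers are in electronic energy in the gas phase. Second, from B3LYP-D3(BJ)/def2-SVP to B3LYP-D3(BJ)/6-31G(d)//B3LYP-D3(BJ)/def2-SVP the barrier, counted from the reactant at its lowest located minimum, falls by 2.3 kcal/mol; both barriers are in electronic energy in the gas phase. Third, from B3LYP-D3(BJ)/def2-SVP to M06-2X/def2-TZVP//B3LYP-D3(BJ)/def2-SVP the barrier, counted from the reactant at its lowest located minimum, rises by 2.7 kcal/mol; both barriers are in electronic energy in the gas phase.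

Last question: where does the path end? The step has a 13.6 kcal/mol reaction energy at B3LYP-D3(BJ)/def2-SVP in the gas phase, in electronic energy, between the minima at the two ends of the path. It also has an 8.1 kcal/mol reaction energy at ωB97M-V/def2-TZVP//B3LYP-D3(BJ)/def2-SVP in the gas phase, in electronic energy, between the minima at the two ends of the path.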